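The step `C/[C:1]([C:3](=[O:4])[NH2:8])=[CH:9]/O>>C[C:1](=[C:3]=[O:4])[C@H:9](O)[NH2:8]` starts from one molecule, and as drawn its reacting atoms carry these groups: C1 bears a methyl group, C9 bears a hydroxyl group and one hydrogen, and C3 is the carbonyl carbon of a primary amide whose nitrogen is N8. By its class are meant the steps of two public data sets, computed anew, that share its pattern of bonds formed, broken and changed in order between the same elements.

What is the reactant as a whole? It is an open-chain enol. The hydroxyl group stands on C9, one end of the C1-C9 double bond, and the amide group stands on C1, the other end, beside the methyl group. The drawing shows no ring and no formal charge.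

Which bonds are lost and made? C3-N8 breaks and N8-C9 forms, so the amino group passes from the carbonyl carbon to the enol carbon two bonds away. The nitrogen keeps both of its hydrogens, and the hydrogen on C9 and the hydroxyl hydrogen stay where they are drawn.

What becomes of the carbon chain? C1-C9 drops to a single bond and C3-C1 rises to a double bond. O4 stays on C3, and the bond between them is drawn double on both sides.

What shape do the reacting atoms take at the saddle point? Four of the five labelled atoms, C1, C3, N8 and C9, form a ring there, and a bond that changes only in its computed order lies outside it: C3-O4.

What is new in the product? The product `C[C:1](=[C:3]=[O:4])[C@@H:9]([NH2:8])O` is a ketene, in which C3 now bears only C1 and O4. C9 now bears the amino group beside its hydroxyl group and hydrogen, and as drawn it is a stereocentre.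

On geometries from B3LYP-D3(BJ)/def2-SVP throughout: electronic energies in the gas phase, with barriers from the minimum at the reactant end of the path. At B3LYP/def2-SVP this step's barrier is 59.4 kcal/mol, at B3LYP-D3(BJ)/def2-SVP 59.5 kcal/mol: a move by +0.1 kcal/mol. Of its class 181 steps are computed alike: for them that move has a median of -0.4 kcal/mol, and eight of ten lie between -1.1 kcal/mol and +0.1 kcal/mol: this step lies at the upper edge of that span. Between B3LYP/def2-SVP and B3LYP-D3(BJ)/def2-SVP the class's median move is small, -0.4 kcal/mol: on a next step of this class computed alike it is the allowance that counts: 0.7 kcal/mol around the barrier at B3LYP/def2-SVP with the median added, as in eight of ten or more of these steps. On this step itself 59.4 kcal/mol with the median added gives 59.0 kcal/mol, 0.5 kcal/mol from the 59.5 kcal/mol at B3LYP-D3(BJ)/def2-SVP: within that allowance; taken as it is, the barrier at B3LYP/def2-SVP misses that at B3LYP-D3(BJ)/def2-SVP by 0.1 kcal/mol; this step is itself among the 181 steps counted.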